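`Br[C:9]([CH:3]=[CH2:4])=[CH2:7].O=C1OCC[C:2]1=[CH2:6]`

A bromine atom sits on C9 of the diene `[CH2:4]=[CH:3][C:9](=[CH2:7])Br`, whose four-carbon chain runs C7, C9, C3, C4. C9 is an inner carbon of this chain and is joined by a double bond to the methylene end C7. Its inner neighbour C3 carries one hydrogen and is joined by a double bond to the methylene end C4. The bromine is thus the only substituent on the diene. The alkene partner `[CH2:6]=[C:2]1CCOC1=O` is a five-membered lactone with an exocyclic methylene group: the ring carbon C2 is joined by a double bond to the methylene carbon C6. C2 is also bonded directly to the lactone carbonyl carbon and to a ring methylene group, so both of the alkene's substituents stand on C2, while C6 carries two hydrogens. The ring oxygen links the carbonyl carbon to a second ring methylene group, which closes the lactone.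

In this step, the new bond C4-C2 forms between the diene end C4 and the ring carbon C2, and the new bond C7-C6 forms between the diene end C7 and the methylene carbon C6. C3-C9 rises to a double bond. C4-C3 drops to a single bond, C9-C7 drops to a single bond, and C2-C6 drops to a single bond. At the transition state the reacting atoms form a ring of six atoms, on the exo path.

The product is the spirocycle `O=C1OCC[C@:2]12[CH2:4][CH:3]=[C:9](Br)[CH2:7][CH2:6]2`. C2 is the atom shared by the intact five-membered lactone and a new six-membered ring, which runs C2, C4, C3, C9, C7, C6. The carbonyl group stays on C2, the bromine stays on C9, and the hydrogen stays on C3. C2 and C9 stand opposite each other across the six-membered ring, and C4, C7 and C6 are its methylene groups.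

For this reaction's class there is a card, counted over 38 reactions that we computed ourselves; as drawn, each is a Diels-Alder reaction, and each has a path that joins its two ends; all of them are computed here along the path that puts the dienophile's carbonyl, cyano or nitro group exo (away from the diene's inner carbons) and places the carbon that bears it 1,4 to the diene's substituted carbon on the new ring, and pair a 2-substituted open-chain diene with a 1,1-disubstituted alkene. The level is ωB97M-V/def2-TZVP//B3LYP-D3(BJ)/def2-SVP in the gas phase, the energies are electronic, and a barrier counts from the separated molecules. The card's barriers have a median of 16.8 kcal/mol; eight of ten lie between 14.9 kcal/mol and 18.5 kcal/mol. The card's test on itself: each member is left out in turn and given the median of the others; the mean absolute error is 1.4 kcal/mol, and 82% of the estimates lie within two kcal/mol. For this reaction the estimate, the median of the other members, is 17.0 kcal/mol. The barrier from the calculation itself is 16.6 kcal/mol. That lies inside the span of the card's middle eight tenths. The estimate missed by 0.4 kcal/mol, too high; that is smaller than the card's mean error of 1.4 kcal/mol. At the saddle point, for C4-C2 the card's middle eight tenths run from 2.51 Å to 2.79 Å, the card's estimate is 2.62 Å, the calculated length 2.52 Å; for C7-C6 the card's middle eight tenths run from 1.99 Å to 2.09 Å, the card's estimate is 2.03 Å, the calculated length 2.08 Å. By how far its bonds have changed, this is an early transition state.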